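`[Pd+:3]<-1(<-[n:6]2c(C3=[N:4]1C(CO3)(C)C)cccc2)[CH2:1][CH2:5]c1cc(sc1)C(c1c(c(nc(c1CC)C)O)N(C)C)=O`

Two nitrogen atoms, N4 and N6, stay on Pd3 on both sides of the step, and the thiophene ring on C5 keeps its ketone and the substituted pyridine ring beyond it. The step is drawn here: `[Pd+:3]<-1(<-[n:6]2c(C3=[N:4]1C(CO3)(C)C)cccc2)[CH2:1][CH2:5]c1cc(sc1)C(c1c(c(nc(c1CC)C)O)N(C)C)=O>>[PdH+:3]<-1<-2(<-[CH:5](=[CH2:1]1)c1cc(sc1)C(c1c(c(nc(C)c1CC)O)N(C)C)=O)<-[N:4]1=C(c3[n:6]2cccc3)OCC1(C)C` What happens here is the loss of a beta hydrogen from a cationic palladium alkyl to the metal. In the starting complex Pd3 bears a pyridine-oxazoline. The alkyl chain sits on Pd3 through C1, and C5 carries the thiophene ring. At the start H5 and C5 are held by Pd3 in an agostic contact that is not drawn. In the drawing Pd3-H5 forms while C5-H5 breaks; C5 joins Pd3 as part of the bound alkene. The system is a cation with one charge, treated without a counterion. The source of both geometries and energies is OrbMol v2, a neural network potential.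

The blind forecast saw the structures, the kind of step and a remark on the starting form, and no number. It took the start for an agostic cation in which much of the work of breaking C5-H5 was already paid, leaving a short slide of H5 to the metal while C1 and C5 turned towards a side-on alkene. It judged the neutral nitrogen chelate a weak donor that left Pd3 electrophilic and ready to accept a hydride, and it placed H5 opposite N4, away from any strong carbon donor, though it mistakenly thought the gem-dimethyl carbon of the oxazoline crowded that side a little; that carbon in fact flanks the site beside N4. The thienyl ring on C5 was seen as stabilising the developing charge and conjugating with the new alkene, which lowered the saddle point, yet the same donation strengthened the agostic minimum and the ring added bulk near the metal, so a step with almost no barrier was ruled out. The remote pyridinyl ketone was taken to matter little. On this reasoning the forecaster committed to a small barrier and a late saddle point, with Pd3-H5 almost a finished bond and C5-H5 stretched well beyond its agostic length.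

OrbMol v2 aims to copy ωB97M-V/def2-TZVPD; a small network trained at this level on like steps corrected the electronic energies. At the start C1 stands across Pd3 from N6, at the end the former H5 from N4, and no rearranged form was computed. Counting starts at the starting form, with gas-phase electronic energy. The step crosses an activation barrier of 2.7 kcal/mol. The barrier belongs to one starting conformer. For the barrier the guess was 5.0 kcal/mol, 2.3 kcal/mol too high. The end minus the start comes to 0.7 kcal/mol, and the two count as level. In one direction, forward or back, the barrier lies near the method's error. Electronic energies hold no zero-point energy, while a hydrogen moves in this step.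

The bond distances follow H5 along its path from C5 to Pd3. At the outset C5-H5 is 1.25 Å, at the top 1.69 Å. For C5-H5 at the saddle the forecast stood at 1.50 Å, 0.19 Å too short. Pd3-H5 runs from 1.54 Å at the top to 1.51 Å at the finish. The guess of 1.58 Å for Pd3-H5 in the transition state proved 0.04 Å too long. Around the moving hydrogen, the chain and the chelate also adjust. At the outset Pd3-C5 is 2.27 Å, at the top 2.24 Å. At the top C1-C5 measures 1.41 Å; it is 1.47 Å at the outset and 1.38 Å at the finish. Pd3-C1 comes to 2.07 Å at the top, against 1.99 Å at the outset and 2.17 Å at the finish. At the outset Pd3-N4 is 2.07 Å, at the top 2.15 Å, at the finish 2.23 Å. Pd3-N6 moves from 2.19 Å at the outset to 2.15 Å at the top and to 2.10 Å at the finish.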